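The step is drawn as `[Au+:4]<-1(<-[C:3](#[C:6]1C)c1cccc(NC(c2ccc(cc2)CNc2ncccn2)=[O:1])c1[NH2:7])<-[C:2]1N(C(C)=C(N1C)C)C>>[Au:4]([C:3]1=[C:6]([NH2+:7]c2c(NC(c3ccc(cc3)CNc3ncccn3)=[O:1])cccc12)C)<-[C:2]1N(C)C(=C(C)N1C)C`. Behind energies and coordinates stands OrbMol v2, which is a neural network potential. At the far end of the structure, a pyrimidine ring carries an amino group on the carbon between its ring nitrogens, and a methylene links that amino nitrogen to a benzene ring. Para to the methylene sits an amide carbonyl with oxygen O1, and the amide nitrogen stands on a second benzene ring. On consecutive carbons, that ring bears the amide nitrogen, the amino nitrogen N7 with its hydrogen H7, and the alkyne C3-C6, with C3 on the ring and a methyl group on C6. The alkyne leads to the metal. An arrow in the drawing marks a ligand atom that lends electrons to the metal, and neighbouring carbons with arrows are held side-on as one unit. In the starting complex Au4 bears a tetramethyl imidazolylidene carbene. The whole is a cation with one charge, treated without a counterion. The step is the attack of an ortho heteroatom on an aryl alkyne bound to gold. As drawn, C6-N7 forms while Au4-C6 breaks. In the end structure, C3, C6, N7 and the ring carbons bearing C3 and N7 form a five-membered ring, with Au4 on C3.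

How far apart are N7 and C6 at the saddle point, and how much of the hold of Au4 on C6 remains there? At the saddle point C6-N7 is 2.37 Å, after the step 1.50 Å; Au4-C6 is 2.25 Å before the step, 2.61 Å in the transition structure and 3.05 Å after the step. What happens at C3, and does the alkyne stretch early? Au4-C3 runs from 2.28 Å before the step to 2.09 Å at the transition state and to 2.05 Å after the step. C3-C6 reads 1.25 Å in the transition structure, against 1.23 Å before the step and 1.34 Å after the step. The angle Au4-C3-C6 moves from 73° before the step to 100° in the transition state and to 127° after the step. Does the carbene stay in place on the metal? Au4-C2 is 2.03 Å before the step, 2.04 Å at the saddle and 2.06 Å after the step; the angle C2-Au4-C3 is 176° at the saddle point and 180° after the step. Does H7 stay near O1? The distance H7···O1 is 2.0 Å before the step, 1.9 Å at the saddle point and 1.7 Å after the step.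

What does the step cost in energy, and where does it end? OrbMol v2 was fitted to ωB97M-V/def2-TZVPD, and a small network trained at this level on like steps corrected its electronic energies. Zero-point energy is left out of the electronic energies. Gas-phase electronic energy is meant, counted from the first minimum. The step passes over a 15.2 kcal/mol barrier. The barrier rests on one starting conformer. The step ends 13.5 kcal/mol below its start.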